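I start with what is drawn. The diene is `O=[N+]([O-])/[CH:3]=[CH:2]/[CH:1]=[CH2:5]`. A nitro group sits on C3, one end of the four-carbon chain. The other end, C5, is a plain methylene carbon. C1 and C2 lie in between and bear only hydrogen. The alkene partner is `CNC(=O)[CH:8]=[CH2:7]`. Its C8 bears the N-methyl amide group through the carbonyl carbon. Its C7 is a methylene end.

Now I pair the ends. The product is `CNC(=O)[C@@H:8]1[CH2:5][CH:1]=[CH:2][C@@H:3]([N+](=O)[O-])[CH2:7]1`. C5-C8 forms. C3-C7 forms. So the amide carbon joins the methylene end of the diene, and the nitro carbon joins the methylene end of the alkene. I go through the old double bonds one by one. C5-C1 drops to a single bond. C2-C3 drops to a single bond. C8-C7 drops to a single bond. C1-C2 rises to a double bond. The product as drawn is a cyclohexene.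

At the saddle point the reacting atoms form a ring of six atoms. The diene is s-cis there, and the approach is exo. The saddle point and the minima on both sides were optimised at B3LYP-D3(BJ)/def2-SVP. The other two levels are single points on those geometries.

What is open? How high is the barrier at the level of the geometries? What does each of the other two levels give for it? What does each give for the reaction energy?

I fix the convention before any energy: energies are given in electronic energy at B3LYP-D3(BJ)/def2-SVP in the gas phase, unless something else is named, and a barrier is counted from the separated molecules.

I take the barriers level by level: with the saddle point and the minima on both sides kept as optimised at B3LYP-D3(BJ)/def2-SVP, the barrier in electronic energy above the separated molecules in the gas phase comes to 9.8 kcal/mol at B3LYP-D3(BJ)/def2-SVP, 7.9 kcal/mol at PBE0-D3(BJ)/def2-SVP and 16.3 kcal/mol at ωB97M-V/def2-TZVP.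

Next the reaction energies. For the level of the geometries the calculation gives a reaction energy in electronic energy between the separate, relaxed molecules of the two sides at B3LYP-D3(BJ)/def2-SVP in the gas phase that comes to -48.4 kcal/mol. The second level yields a reaction energy in electronic energy between the separate, relaxed molecules of the two sides at PBE0-D3(BJ)/def2-SVP//B3LYP-D3(BJ)/def2-SVP in the gas phase that comes to -58.6 kcal/mol. The third level has a reaction energy in electronic energy between the separate, relaxed molecules of the two sides at ωB97M-V/def2-TZVP//B3LYP-D3(BJ)/def2-SVP in the gas phase that comes to -49.9 kcal/mol.

Only now the shifts of the barrier, in the same order of levels. Going from B3LYP-D3(BJ)/def2-SVP to PBE0-D3(BJ)/def2-SVP//B3LYP-D3(BJ)/def2-SVP, in electronic energy in the gas phase, lowers the barrier, counted from the separated molecules, by 1.9 kcal/mol. Going from B3LYP-D3(BJ)/def2-SVP to ωB97M-V/def2-TZVP//B3LYP-D3(BJ)/def2-SVP, in electronic energy in the gas phase, raises the barrier, counted from the separated molecules, by 6.5 kcal/mol.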